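Start with the bonds that have to be made and broken in `c1c[c:8]([N:1]=[N+:7]=[N-:5])[n:2]cc1C1CCC1>>c1c[c:8]2[n:1][n:7][n:5][n:2]2cc1C1CCC1`. One bond has to be made, N2-N5, and the drawing shows no bond that has to be broken outright. Take the left side atom by atom. The six-membered ring holds five carbons and the nitrogen N2. C8 stands next to N2 and carries the azide chain, which runs from N1 through N7 to N5. N7 bears a formal plus charge and N5 a formal minus charge. A ring of four carbons stands on another carbon of the six-membered ring, and none of its bonds is among those that change. Now the right side. N5 is bonded to N2, so a new ring has closed: C8, N1, N7, N5 and N2 make a five-membered ring, which shares C8 and N2 with the six-membered ring. The formal charges of the azide chain are gone from the drawing.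

The step drawn here, read from left to right, is an azide-tetrazole ring closure.

For the other bonds in play you need a measure, and here the bond orders are of Wiberg's kind, in the IAO basis. On that measure the order of C8-N1 goes up and the order of N7-N5 goes down.

What is open at this point? How high does the energy climb between the two ends? Where along the path does the transition state stand? In how many stages do the bonds change? And how do the two ends compare in energy? You can ask all of that from the drawings. The answers need the calculation, so let us walk the path from the reactant end to the product end.

One convention, then we start: energies are given in electronic energy at B3LYP-D3(BJ)/def2-SVP in the gas phase, unless something else is named, and a barrier is counted from the minimum at the reactant end of the path.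

Your job now is to keep one distance in view. N2 and N5 have no bond between them on the left side, so the length and the order of N2-N5 are what we read along the way. In the calculation, at 27% of the stretch of the path in which the bonds change the electronic energy at B3LYP-D3(BJ)/def2-SVP in the gas phase is 18.8 kcal/mol above the minimum at the reactant end of the path, with N2-N5 at 2.20 Å (bond order 0.24).

Keep going to the top of the climb. Where is it? The transition state comes at 47% of the stretch of the path in which the bonds change. Does that put it toward the reactant end or the product end of the change? Judged by how far the bond changes have come, the transition state is early.

How high is the top? The climb comes out as a barrier of 20.3 kcal/mol in electronic energy above the minimum at the reactant end of the path at B3LYP-D3(BJ)/def2-SVP in the gas phase, and beside it stands a barrier of 19.9 kcal/mol in electronic energy above the minimum at the reactant end of the path at ωB97M-V/def2-TZVP//B3LYP-D3(BJ)/def2-SVP in the gas phase.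

Now the new bond itself. At what point of the stretch has it come to the middle of its change? N2-N5 reaches half of its change at 60% of the stretch of the path in which the bonds change. And how many stages do you count? Along the path the bonds change in one stage.

Go on past the top and look at the same two atoms once more. Set the distance and the order of N2-N5 against the stop you made on the climb. At 98% of the stretch of the path in which the bonds change the electronic energy at B3LYP-D3(BJ)/def2-SVP in the gas phase is 5.3 kcal/mol above the minimum at the reactant end of the path, with N2-N5 at 1.43 Å (bond order 1.11). The point at 98% of that stretch is not the path's end: its energy stands 4.5 kcal/mol above the minimum at the product end of the path. The step carries a 0.8 kcal/mol reaction energy in electronic energy between the minima at the two ends of the path at B3LYP-D3(BJ)/def2-SVP in the gas phase. B3LYP-D3(BJ)/def2-SVP puts this step's reaction energy too high: on the same geometries ωB97M-V/def2-TZVP gives -5.2 kcal/mol. In electronic energy the step is therefore downhill, not uphill.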